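`O=[N+]([O-])c1cccc([C:10]([CH:7]=[C:8]=[O:5])=[O:6])c1.C[C:4](C(F)(F)F)=[O:9]`

The forecaster thought of C8, the central ketene carbon, as the most electrophilic site in the system. The reaction as drawn is `O=[N+]([O-])c1cccc([C:10]([CH:7]=[C:8]=[O:5])=[O:6])c1.C[C:4](C(F)(F)F)=[O:9]>>C[C@:4]1(C(F)(F)F)[O:6][C:10](c2cccc([N+](=O)[O-])c2)=[CH:7][C:8](=[O:5])[O:9]1`.

The step drawn here, read from left to right, is a [4+2] cycloaddition of an alpha-oxoketene with a carbonyl compound to a 1,3-dioxin-4-one.

Partner A is `[O:5]=[C:8]=[CH:7][C:10](=[O:6])c1cccc([N+](=O)[O-])c1`, which bears O5, O6, C7, C8 and C10, and partner B is `C[C:4](=[O:9])C(F)(F)F`, which bears C4 and O9.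

Which bonds must change? Reading the drawn structures, O6-C4 and C8-O9 are the new bonds. O6-C10 drops to a single bond. C10-C7 rises to a double bond. C7-C8 drops to a single bond, and so does C4-O9. The ring of the product has six members.

What should the two new bonds look like at the saddle point? The forecaster expected the two ends to make very different electronic demands. It reasoned that the lone pair on O9 should attack C8 readily. It thought the aroyl group and its nitro substituent would sharpen that carbon further. The forecaster expected C8-O9 to be the shorter bond at the saddle point. It reasoned that O6 should be a weak nucleophile. It also reasoned that the trifluoromethyl group should make C4 a better acceptor than in an ordinary methyl ketone, but that O6-C4 should still trail.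

What should the saddle point be like as a whole? With one bond formed and the other still open, the forecaster judged the transition state central.

How high should the barrier be? The forecaster reasoned from a reactive ketene and a stable ring product toward its figure. It thought the drag of the trifluoromethyl group on O9 would be offset by its pull on C4 and by the nitro group on the ketene side.

Now the lengths of the new bonds, taking O6-C4 to begin with. The optimised structures have O6-C4 measuring 1.43 Å at the product end of the path and O6-C4 measuring 2.11 Å at the transition state. The forecast of 2.20 Å for O6-C4 is 0.09 Å longer than the calculated value and counts as a hit.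

The partner bond has C8-O9 measuring 1.39 Å at the product end of the path and C8-O9 measuring 2.05 Å at the transition state. The forecast of 1.80 Å for C8-O9 is 0.25 Å shorter than the calculated value.

How far have these bonds come in electronic terms? By bond order is meant the Wiberg bond order in the IAO basis, by charge the IAO charge, at B3LYP-D3(BJ)/def2-SVP. The saddle point carries O6-C4 with a bond order of 0.19 at the transition state and C8-O9 with a bond order of 0.22. O6-C4 has covered 20% of the way to its product bond order, and C8-O9 has covered 22% of the way to its product bond order. The two forming bonds have made 21% of their change in bond order on average. At the transition state, C8-O9 and O6-C4 are about equally far along, and the calculation assigns a synchronicity of 0.94 at the transition state. The blind forecast that the transition state would be central does not hold: the saddle point is early.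

What has happened meanwhile to the bonds already present? The same structure has C10-C7 with a bond order of 1.21 at the transition state, O6-C10 with a bond order of 1.57 and C7-C8 with a bond order of 1.44. The remaining pair is C4-O9 with a bond order of 1.66 and O5-C8 with a bond order of 2.07.

How do the oxygen atoms of the new bonds stand? The calculation has a charge of -0.48 e on O6 at the reactant end of the path and a charge of -0.44 e on O6 at the transition state. For the other oxygen it has a charge of -0.38 e on O9 at the reactant end of the path and a charge of -0.40 e on O9 at the transition state.

And the carbon atoms at the far ends of those bonds? The first of them has a charge of 0.36 e on C4 at the reactant end of the path and a charge of 0.38 e on C4 at the transition state. The ketene carbon has a charge of 0.52 e on C8 at the reactant end of the path and a charge of 0.50 e on C8 at the transition state.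

Which pair of frontier orbitals lies closer? The separated molecules show the HOMO of partner A at -7.5 eV at B3LYP-D3(BJ)/def2-SVP and the LUMO of partner A at -2.9 eV at B3LYP-D3(BJ)/def2-SVP. The ketone shows the HOMO of partner B at -7.9 eV at B3LYP-D3(BJ)/def2-SVP and the LUMO of partner B at -1.7 eV at B3LYP-D3(BJ)/def2-SVP. The gap from the HOMO of partner A to the LUMO of partner B at B3LYP-D3(BJ)/def2-SVP, 5.9 eV, is larger than the gap from the HOMO of partner B to the LUMO of partner A at B3LYP-D3(BJ)/def2-SVP, 5.0 eV.

What does the meeting of the two molecules cost? Unless something else is named, an energy here is an electronic energy at ωB97M-V/def2-TZVP on geometries from B3LYP-D3(BJ)/def2-SVP in the gas phase, and a barrier is counted from the separated molecules. The electronic distortion energy of partner A at B3LYP-D3(BJ)/def2-SVP in the gas phase, 12.0 kcal/mol, is larger than that of partner B, 4.0 kcal/mol. The saddle point also carries an electronic interaction energy of -18.1 kcal/mol between the two distorted partners at the transition state at B3LYP-D3(BJ)/def2-SVP in the gas phase.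

The whole step comes out with a -29.5 kcal/mol reaction energy in electronic energy between the separate, relaxed molecules of the two sides at ωB97M-V/def2-TZVP//B3LYP-D3(BJ)/def2-SVP in the gas phase.

How high, then, is the barrier? Keeping the structures of the saddle point and of the minima on both sides as B3LYP-D3(BJ)/def2-SVP gave them, the barrier in electronic energy above the separated molecules in the gas phase is 5.8 kcal/mol at M06-2X/def2-TZVP, 2.5 kcal/mol at PBE0-D3(BJ)/def2-TZVP, 5.8 kcal/mol at ωB97X-D/6-311+G(d,p) and 4.2 kcal/mol at ωB97M-V/def2-TZVP. The blind forecast of 14.0 kcal/mol for the barrier in electronic energy above the separated molecules at ωB97M-V/def2-TZVP//B3LYP-D3(BJ)/def2-SVP in the gas phase lies 9.8 kcal/mol over the calculated value.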